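`C[NH:8][CH:3](C)[C:4](=O)[NH:6]N`

Start with what sits where on the left-hand side. C3 carries a methyl group, one hydrogen and the methylamino nitrogen N8. Next to it stands the carbonyl carbon C4, which holds N6, the hydrazide nitrogen, and N6 in turn carries an amino group. The reaction as drawn is `C[NH:8][CH:3](C)[C:4](=O)[NH:6]N>>C[NH:8][C:4](=O)[CH:3](C)[NH:6]N`. On the right-hand side, N8 sits on the carbonyl carbon C4, and N6, with its amino group, sits on C3. Four bonds change: C3-N8 breaks, N6-C4 breaks, C3-N6 forms and N8-C4 forms. The two nitrogens trade carbons, and the carbonyl group stays on C4 throughout.

From these structures, what should happen? The forecaster reasoned that both nitrogens would have to bridge the two carbons at once, and it judged such an exchange very costly. It expected the free lone pair on N8 to go for the electrophilic carbonyl carbon C4. The forecaster thought N6 would be a poor nucleophile toward C3 while still attached to the carbonyl. It reasoned that N6 would first be pushed off C4 and only then swing toward C3. The forecaster concluded that N6-C4 would change before C3-N6. The forecaster pictured two stages along the path: addition of N8 to the carbonyl carbon with loss from C3, then migration of N6 to C3. The transition state should be central, since the exchanged bonds would be of similar type and the reaction should be close to thermoneutral.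

Now the path, from the reactant end. What follows is electronic energy at B3LYP-D3(BJ)/def2-SVP in the gas phase wherever nothing else is named, with each barrier counted from the minimum at the reactant end of the path. Bond orders are Wiberg bond orders in the IAO basis. The atoms to watch are N8 and C4: at 1% of the stretch of the path in which the bonds change the electronic energy at B3LYP-D3(BJ)/def2-SVP in the gas phase is 28.5 kcal/mol above the minimum at the reactant end of the path, with C3-N6 at 2.40 Å (bond order 0.01), N8-C4 at 2.06 Å (0.13), C3-N8 at 1.52 Å (0.94), N6-C4 at 1.37 Å (1.15).

Do the bonds change together or one after the other? Along the path N8-C4 changes before C3-N6, and along the path C3-N8 changes before N6-C4. The blind forecast that N6-C4 would change before C3-N6 along the path has the numbers leaning against it: those given below for a point beyond the transition state put C3-N6 ahead, though not by enough on every measure for a firm call. On the shape of the path, the forecast that the path would run in two stages does not hold: the path runs in one stage.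

Where does the transition state lie? The transition state lies at 44% of the stretch of the path in which the bonds change. The blind forecast that the transition state would be central holds: judged by how far the bond changes have come at the transition state, 47% on average (under 40% early, over 60% late), the transition state is central; the per cent of the stretch says where it lies on the way, which is another measure.

How high is the climb? The calculation arrives at a barrier in electronic energy above the minimum at the reactant end of the path at ωB97M-V/def2-TZVP//B3LYP-D3(BJ)/def2-SVP in the gas phase that comes to 92.7 kcal/mol. Beside it stands a barrier in electronic energy above the minimum at the reactant end of the path at B3LYP-D3(BJ)/def2-SVP in the gas phase that comes to 88.1 kcal/mol. The blind forecast of 62.0 kcal/mol for the barrier in electronic energy above the minimum at the reactant end of the path at B3LYP-D3(BJ)/def2-SVP in the gas phase lies 26.1 kcal/mol under the calculated value.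

Beyond the transition state, the bonds to read are C3-N6 and N6-C4: at 74% of the stretch of the path in which the bonds change the electronic energy at B3LYP-D3(BJ)/def2-SVP in the gas phase is 72.2 kcal/mol above the minimum at the reactant end of the path, with C3-N6 at 1.88 Å (bond order 0.66), N8-C4 at 1.43 Å (1.01), C3-N8 at 2.50 Å (0.02), N6-C4 at 1.69 Å (0.52). The point at 74% of that stretch is not the path's end: its energy stands 69.6 kcal/mol above the minimum at the product end of the path. The whole step has a 2.6 kcal/mol reaction energy in electronic energy between the minima at the two ends of the path at B3LYP-D3(BJ)/def2-SVP in the gas phase.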